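Take the drawing as it stands and read the groups off it: `C[Si](C)(C)C[C:9]#[N+:2][CH-:7][C:8](C(F)(F)F)=[O:1]>>C[Si](C)(C)C[c:9]1[n:2][cH:7][c:8](C(F)(F)F)[o:1]1`. As drawn, from left to right, this step is a ring closure of a C-acyl nitrile ylide to an oxazole.

What sits at the reacting atoms? You find C9 at one end of the chain, carrying a trimethylsilylmethyl group and joined to N2 by a triple bond. N2 bears the formal plus charge and links C9 to C7. C7 carries one hydrogen and the formal minus charge. C8, bonded to C7, holds a trifluoromethyl group and the carbonyl oxygen O1.

Which atoms have to meet? Look at the two ends of the chain, O1 and C9. C9-O1 is the new bond, and with it a ring of five atoms closes. What else must change in the drawing? C8-O1 drops to a single bond, and C7-C8 rises to a double bond. C9-N2, triple in the ylide, is a ring bond in the oxazole. The formal charges are gone from the product, where C9 bears O1 beside its trimethylsilylmethyl group and C8 bears O1 beside its trifluoromethyl group.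

B3LYP-D3(BJ)/def2-SVP for energies, geometries and harmonic frequencies alike, an ideal gas at 298.15 K and 1 atm; in this class one molecule passes through the saddle point, and barriers count from the reactant at its lowest located minimum. To reach a free energy of activation the electronic barrier is corrected for zero-point energy, for thermal enthalpy and, through minus the temperature times its change, for entropy. +1.0 kcal/mol: that is the correction of this step, whose barrier is 2.5 kcal/mol in electronic energy and 3.5 kcal/mol in free energy. Taken alone the entropy term amounts to +1.7 kcal/mol; with one molecule, translation is kept and rotation nearly so, and what changes is vibration. The median of the corrections over 54 counted steps of this class is +0.9 kcal/mol; between 0.0 kcal/mol and +1.6 kcal/mol lie four of five; the step told here lies inside that range. Adding 0.9 kcal/mol to the electronic barrier of each of these steps gave the one in free energy to within 0.9 kcal/mol in at least four cases in five: the margin to keep. Applied here the rule yields 3.4 kcal/mol, the calculation 3.5 kcal/mol; that leaves 0.1 kcal/mol, which is inside the margin.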